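For `C[C:1](O)=[O:6].[H]/[N:7]=[CH:3]/C>>C[C@:1]1(O)[O:6][C@@H:3](C)[NH:7]1`, the job is to name, by atom label, the bonds that get made and broken. The steps of one class all share one pattern of changing bonds between the same elements; in this step a carbon-nitrogen bond forms, a carbon-oxygen bond forms, a carbon-nitrogen double bond becomes a single bond and a carbon-oxygen double bond becomes a single bond; the members are steps that start from two molecules, taken from a public data set and computed anew. The class takes in which changing bonds share an atom and leaves out all else in a structure; in size the members go up to 9 non-hydrogen atoms. C1-N7 forms and O6-C3 forms, and each new bond joins one atom of the acid to one atom of the imine. C1-O6 drops to a single bond, and C3-N7 drops to a single bond. One partner is acetic acid, `C[C:1](=[O:6])O`: its carbonyl carbon C1 carries a methyl group and a hydroxyl group besides the double bond to O6. The other is ethanimine, `[H]/[N:7]=[CH:3]/C`: C3 carries a methyl group and one hydrogen besides the double bond to N7, and N7 carries one hydrogen. Each molecule brings one double bond to the step, with carbon at one end and a heteroatom at the other. At the saddle point the reacting atoms form a ring of four atoms. The product, `C[C@H:3]1[NH:7][C@@:1](C)(O)[O:6]1`, holds a new four-membered ring running C1, O6, C3, N7 and back to C1. In it C1 bears O6, N7, the methyl group and the hydroxyl group, C3 bears O6, N7, the methyl group and the hydrogen, and both carbons are stereocentres. Electronic energies in the gas phase, barriers from the separated molecules; both levels on geometries from B3LYP-D3(BJ)/def2-SVP. At B3LYP/def2-SVP this step's barrier is 54.2 kcal/mol, at B3LYP-D3(BJ)/def2-SVP 49.4 kcal/mol: a move by -4.8 kcal/mol. The class's own record, 88 steps computed alike: a median move of -4.7 kcal/mol, eight of ten from -5.9 kcal/mol to -3.9 kcal/mol: this step lies inside that span. For a next step of this class computed alike, add the class's median to its barrier at B3LYP/def2-SVP and allow 1.2 kcal/mol either way for the barrier at B3LYP-D3(BJ)/def2-SVP: in the class itself that held for eight of ten or more of the steps. Left as it stands, this step's 54.2 kcal/mol at B3LYP/def2-SVP lies 4.8 kcal/mol from its barrier at B3LYP-D3(BJ)/def2-SVP; with the median added the sum reads 49.5 kcal/mol and misses by 0.1 kcal/mol: within the allowance. This step belongs to the 88 steps counted.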